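The question: for the step `CC(=O)N(C)c1c[cH:10][cH:9][cH:8][c:7]1[O:2][CH2:4][CH:11]=[CH2:3]>>CC(=O)N(C)C1=C[CH:10]=[CH:9][C@@H:8]([CH2:3][CH:11]=[CH2:4])[C:7]1=[O:2]`, how high is the barrier at each level of theory applied to one set of geometries, and how far does each number stand from that of the level that supplied the geometries?

The allyl group sits on O2 through its methylene carbon C4, and O2 sits on the ring carbon C7. C4 is joined to C11, and C11 carries a double bond to the terminal carbon C3. C7 has two ring neighbours. One of them bears a nitrogen that carries a methyl group and an acetyl group; the other is C8, which bears a hydrogen. Along the ring, C8 is joined to C9 and C9 to C10. On the product side, C3 is bonded to C8, O2 is a carbonyl oxygen on C7, and C4 is the terminal methylene of the new allyl chain. As drawn, C8-C3 forms and O2-C4 breaks. Reading the two sides against each other, C7-O2 rises to a double bond, C4-C11 rises to a double bond and C11-C3 drops to a single bond. Within the ring, C8-C7 and C8-C9 drop to single bonds, and C9-C10 rises to a double bond.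

As drawn, from left to right, this step is a Claisen-type [3,3]-sigmatropic rearrangement of an allyl vinyl or allyl aryl ether, sulfide or amine.

The saddle point and the minima on both sides were optimised at B3LYP-D3(BJ)/def2-SVP in the gas phase; every other level is a single point on those geometries. At the saddle point six of the labelled atoms form a ring, and that ring has the shape of a boat. What barrier belongs to the level of the geometries? What do the other levels give for these structures?

The setting, unless another is named: electronic energy, B3LYP-D3(BJ)/def2-SVP, the gas phase, with a barrier measured from the reactant at its lowest located minimum. The calculation starts from a barrier that comes to 36.8 kcal/mol above the reactant at its lowest located minimum, in electronic energy at B3LYP-D3(BJ)/def2-SVP in the gas phase. The first single point brings a barrier that comes to 35.3 kcal/mol above the reactant at its lowest located minimum, in electronic energy at B3LYP-D3(BJ)/6-31G(d)//B3LYP-D3(BJ)/def2-SVP in the gas phase. Next stands a barrier that comes to 43.9 kcal/mol above the reactant at its lowest located minimum, in electronic energy at M06-2X/6-311+G(d,p)//B3LYP-D3(BJ)/def2-SVP in the gas phase. The third is a barrier that comes to 43.5 kcal/mol above the reactant at its lowest located minimum, in electronic energy at ωB97X-D/def2-TZVP//B3LYP-D3(BJ)/def2-SVP in the gas phase.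

Now the reaction energies, in the same order. The step starts here with a reaction energy that comes to 11.5 kcal/mol between the reactant and the product, each at its lowest located minimum, in electronic energy at B3LYP-D3(BJ)/def2-SVP in the gas phase. The first single point has a reaction energy that comes to 11.1 kcal/mol between the reactant and the product, each at its lowest located minimum, in electronic energy at B3LYP-D3(BJ)/6-31G(d)//B3LYP-D3(BJ)/def2-SVP in the gas phase. The second has a reaction energy that comes to 11.0 kcal/mol between the reactant and the product, each at its lowest located minimum, in electronic energy at M06-2X/6-311+G(d,p)//B3LYP-D3(BJ)/def2-SVP in the gas phase. The third has a reaction energy that comes to 10.1 kcal/mol between the reactant and the product, each at its lowest located minimum, in electronic energy at ωB97X-D/def2-TZVP//B3LYP-D3(BJ)/def2-SVP in the gas phase.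

How far does each single-point barrier stand from that of the level of the geometries? Taking the levels in the same order, going from B3LYP-D3(BJ)/def2-SVP to B3LYP-D3(BJ)/6-31G(d)//B3LYP-D3(BJ)/def2-SVP, in electronic energy in the gas phase, lowers the barrier, counted from the reactant at its lowest located minimum, by 1.5 kcal/mol. For the second single point, going from B3LYP-D3(BJ)/def2-SVP to M06-2X/6-311+G(d,p)//B3LYP-D3(BJ)/def2-SVP, in electronic energy in the gas phase, raises the barrier, counted from the reactant at its lowest located minimum, by 7.1 kcal/mol. Finally, going from B3LYP-D3(BJ)/def2-SVP to ωB97X-D/def2-TZVP//B3LYP-D3(BJ)/def2-SVP, in electronic energy in the gas phase, raises the barrier, counted from the reactant at its lowest located minimum, by 6.7 kcal/mol.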